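Look at `CC(=O)[N-:6][N+:1](C)=[CH2:7].COC[C:2]#[CH:5]>>COC[C:2]1=[CH:5][CH2:7][N:1](C)[N:6]1C(C)=O` and name the bonds that have to be made and broken: C7-C5 and N6-C2 form, C7-N1 drops to a single bond, and C5-C2 goes from a triple to a double bond. The step drawn here, read from left to right, is a 1,3-dipolar cycloaddition of an azomethine imine to an alkyne. Notice that no bond breaks outright: the two remaining changes are changes of order.

What do you have on the left? The azomethine imine is a chain of three atoms: C7, N1 and N6. C7 is a methylene end, double-bonded to N1. N1 carries the formal plus charge and a methyl group. N6 carries the formal minus charge and an acetyl group, attached through its carbonyl carbon. The single nitrogen-nitrogen bond between N1 and N6 is present on both sides of the arrow.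

And the alkyne? C5 is its terminal carbon and bears one hydrogen. C2 is the inner carbon and bears a methoxymethyl group, which is a methylene joined to the oxygen of a methoxy group.

Which end meets which? The methylene end C7 bonds to C5, the carbon with the hydrogen. The acetyl-bearing N6 bonds to C2, the carbon with the methoxymethyl group.

What is new in the product? You now have a neutral five-membered ring with two adjacent nitrogens and one carbon-carbon double bond, and the formal charges are gone. C2 bears the methoxymethyl group and N6, while C7 is now a ring methylene between N1 and C5.

Both barriers are electronic energies in the gas phase, counted from the separated molecules, on geometries from B3LYP-D3(BJ)/def2-SVP. At M06-2X/def2-TZVP this step's barrier is 12.4 kcal/mol, at ωB97M-V/def2-TZVP 11.8 kcal/mol: a move by -0.6 kcal/mol. Among the 53 steps of its class computed alike the median move is -0.8 kcal/mol; between -1.3 kcal/mol and -0.4 kcal/mol lie eight of ten: this step lies inside that span. A next step of this class computed alike: its barrier at M06-2X/def2-TZVP plus the class's median, give or take 0.5 kcal/mol, is what to expect at ωB97M-V/def2-TZVP: it held in eight of ten or more of these steps. This step's own sum, 11.6 kcal/mol, misses its barrier at ωB97M-V/def2-TZVP by 0.2 kcal/mol: within the allowance; without the median added the miss is 0.6 kcal/mol; this step is itself among the 53 steps counted.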